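Which groups sit on or next to the reacting atoms of this step, drawn as `OC[C:6]#[C:9][CH2:8][OH:1]>>OC[C:6](=[C:9]=[CH2:8])[OH:1]`?

A class here gathers steps in which the same bonds change; in this step a carbon-oxygen bond forms, a carbon-oxygen bond breaks, a carbon-carbon single bond becomes a double bond and a carbon-carbon triple bond becomes a double bond; its fellow members are steps that start from one molecule, from two public data sets, recomputed here. The sorting looks at the changing bonds and at which of them share an atom, at nothing beyond in the molecule; the members hold up to 8 non-hydrogen atoms.

What is the reactant? It is an open chain of four carbons, a diol with a carbon-carbon triple bond at its centre and a hydroxymethyl group at each end of that triple bond. C6 and C9 are the two triply bonded carbons, and neither bears a hydrogen. C6 carries one hydroxymethyl group, which has no labelled atom of its own. C9 carries the other, and that group holds the remaining reacting atoms: C8 is its methylene carbon, with two hydrogens, and O1 is its hydroxyl oxygen.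

Which bonds change? O1-C8 breaks and O1-C6 forms, with the same oxygen on both. C9-C6 is a triple bond in the reactant and a double bond in the product, and C8-C9 rises to a double bond. At the saddle point O1, C8, C9 and C6 form a ring of four atoms.

What is new in the product? It is an allene with two double bonds meeting at C9. C6 now bears the hydroxyl group, beside its hydroxymethyl group, and C8 is a terminal methylene end.

On geometries from B3LYP-D3(BJ)/def2-SVP throughout: electronic energies in the gas phase, with barriers from the minimum at the reactant end of the path.

From B3LYP/def2-SVP to B3LYP-D3(BJ)/def2-SVP this step's barrier goes from 67.4 kcal/mol to 66.4 kcal/mol: by -1.0 kcal/mol. The class's own record, 34 steps computed alike: a median move of -0.8 kcal/mol, eight of ten from -1.4 kcal/mol to -0.5 kcal/mol: this step lies inside that span. What to allow for on a next step of this class computed alike: 0.6 kcal/mol around the barrier at B3LYP/def2-SVP with the class's median added, as in eight of ten or more of these steps. Left as it stands, this step's 67.4 kcal/mol at B3LYP/def2-SVP lies 1.0 kcal/mol from its barrier at B3LYP-D3(BJ)/def2-SVP; the sum with the median, 66.6 kcal/mol, is 0.2 kcal/mol off, within the allowance. This step is one of the 34 steps counted.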